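`CCC[CH2:9][OH:8].C1CC1[N:5]=[CH2:7]>>CCC[CH:9]=[O:8].C1CC1[NH:5][CH3:7]`

`CCC[CH2:9][OH:8].COC[N:5]=[CH2:7]>>CCC[CH:9]=[O:8].COC[NH:5][CH3:7]`

Read from left to right, both reactions drawn here are of one class: each is an uncatalysed transfer of two hydrogens from an alcohol to an imine.

What stays the same in the cyclopropyl member and the methoxymethyl member: the alcohol and the reacting end of the imine. The alcohol is butanol, a straight four-carbon chain. Its end carbon C9 bears O8, O8 bears H8, and H9 is one of the two hydrogens on C9. The imine has a methylene end, C7, double-bonded to N5. In each member two bonds form and two break. H9 passes from C9 to C7: H9-C9 breaks and H9-C7 forms. H8 passes from O8 to N5: O8-H8 breaks and H8-N5 forms. C9-O8 rises to a double bond and C7-N5 drops to a single bond. The one group that differs sits directly on N5, an atom that gains a bond. In the cyclopropyl member that group is a three-membered carbon ring. One ring carbon is the point of attachment to N5. In the methoxymethyl member, N5 carries a methylene carbon, and that carbon bears a methoxy oxygen with its methyl. Products, in each member: the aldehyde butanal and a secondary amine. In the amine, N5 bears the former H8, the methyl group made from C7, and the group that differs.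

Each structure is optimised at B3LYP-D3(BJ)/def2-SVP, and the harmonic frequencies are computed on it at the same level; gaps of 1.0 kcal/mol or less are left uncalled; the barriers are told at B3LYP-D3(BJ)/def2-SVP, in the gas phase, all of them; a barrier means, for both members, the height above the separated molecules; 298.15 K and 1 atm, ideal gas, are the conditions of the free energies; at the saddle point the two molecules move as one: of two molecules' translation and rotation only one molecule's is left, and the free energy counts that loss where the electronic energy does not.

In electronic energy, the cyclopropyl member has a barrier of 19.2 kcal/mol and the methoxymethyl member one of 17.0 kcal/mol; the gap is 2.2 kcal/mol, and the lower barrier is the methoxymethyl member's.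

In free energy one finds a barrier of 29.0 kcal/mol for the cyclopropyl member and of 27.4 kcal/mol for the methoxymethyl member: the methoxymethyl member has the lower one, by 1.6 kcal/mol.

From electronic energy to free energy the cyclopropyl member's barrier moves by +9.8 kcal/mol and the methoxymethyl member's by +10.4 kcal/mol; with its sign, as the methoxymethyl member's barrier less the cyclopropyl member's, the gap reads -2.2 kcal/mol and then -1.6 kcal/mol: a move of 0.6 kcal/mol.

For the 166 pairs counted in this class, which 154 reactions make up, barriers move by 10.4 kcal/mol in the median, gaps by 0.5 kcal/mol, each taken without its sign; in eight of ten pairs the gap moves by 0.9 kcal/mol at most; the order that is called in electronic energy, in 95 pairs, stands in free energy in 77, is turned round in none and is too close to call in 18; this pair is one of those counted.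

Should a further pair of this class come up, take the gap in electronic energy as the estimate of the gap in free energy, usually to within 0.9 kcal/mol; a barrier by itself moves by 10.4 kcal/mol in the median, at least twice as far as a gap (0.5 kcal/mol); none of these numbers says how accurate the harmonic treatment is.

With 0.6 kcal/mol, the move of this pair's gap lies within the 0.9 kcal/mol that eight of ten keep; the order of the two holds, with the methoxymethyl member the lower in electronic energy as in free energy.

How often such an estimate holds was counted on some computed cases of the class; for further cases it may hold less often.

B3LYP-D3(BJ)/def2-SVP puts the electronic barriers too low: on the same geometries ωB97M-V/def2-TZVP gives 29.6 kcal/mol for the cyclopropyl member and 27.9 kcal/mol for the methoxymethyl member.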